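The question: which bonds change in the step below, how far is its barrier corrected, and what margin belongs on a further reaction of the same class?

The reactant `C[C@H:7](C=O)[CH2:1][N+:9](C)(C)[O-:4]` is an amine oxide. Its carbon C7 bears four different groups: a methyl group, an aldehyde group, the hydrogen H7 and the methylene carbon C1, and as drawn it is a stereocentre. C1 stands next to C7 and is bonded to the nitrogen N9. N9 bears two methyl groups and the oxygen O4. N9 carries a formal positive charge and O4 a formal negative charge, and the molecule as a whole is neutral. In the drawing, the chain of C7, C1 and N9 links the hydrogen H7 to the oxygen O4.

The step as drawn is `C[C@H:7](C=O)[CH2:1][N+:9](C)(C)[O-:4]>>C[C:7](C=O)=[CH2:1].C[N:9](C)[OH:4]`. As drawn, from left to right, this step is a Cope elimination.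

One molecule stands on the left of the arrow and two stand on the right. Two bonds break, H7-C7 and C1-N9, and one bond forms, H7-O4. The hydrogen H7 thus passes from C7 to O4, and the nitrogen part parts from C1. The methyl group and the aldehyde group on C7 and both methyl groups on N9 stay as drawn. In the aldehyde `[CH2:1]=[C:7](C)C=O`, C7-C1 rises to a double bond, which stands beside the aldehyde group and ends in a methylene carbon, C1. In the hydroxylamine `C[N:9](C)[OH:4]`, O4 now bears the former H7, and both N9 and O4 are neutral.

B3LYP-D3(BJ)/def2-SVP, gas phase, for energies, geometries and harmonic frequencies alike; in this class one molecule passes through the saddle point, and both barriers count from the reactant at its lowest located minimum. The energy that vibrations keep at absolute zero, the zero-point energy, differs between starting point and saddle point: that difference is added. The barrier goes from 8.7 kcal/mol in electronic energy to 5.1 kcal/mol with zero-point energy: by -3.6 kcal/mol. Over 63 counted reactions of the class: a median of -4.3 kcal/mol, -4.8 kcal/mol to -3.5 kcal/mol for four in five. A margin of 0.8 kcal/mol around the electronic barrier less 4.3 kcal/mol took in at least four in five of these reactions: keep it for a further reaction. Here: 4.4 kcal/mol with the median correction, 5.1 kcal/mol by the calculation: 0.7 kcal/mol apart, inside the margin.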